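`CC(C)(C)CC[S@H+:8][SiH2-:1]>>CC(C)(C)CC[S:8][SiH3:1]`

`COc1cccc(CC[S@@H+:8][SiH2-:1])c1>>COc1cccc(CC[S:8][SiH3:1])c1`

The two reactions shown share their class: either one, taken from left to right as drawn, is a shift of a hydrogen from sulfur to silicon in the Lewis adduct of a silylene with a single thiol molecule, the second half of the insertion into the S-H bond, computed in the gas phase.

One atom changes its bonding partner between the two sides of each reaction: H8 stands on S8 at the left and on Si1 at the right. The Si1-H8 bond is the new bond of the right-hand side, and the S8-H8 bond is gone from it; the tert-butyl member and the 3-methoxyphenyl member have these two bond changes in common. On the left-hand side of either member, S8 is a trivalent sulfur with a formal positive charge, bonded to H8, to Si1 and to a methylene carbon, and Si1 bears a formal negative charge and two hydrogens. On the right-hand side both formal charges are gone: S8 is a neutral divalent sulfur, and Si1 is a neutral silicon with three hydrogens, the former H8 among them. Each side is one molecule, and the two sides are isomers. The one group that differs stands at the end of the chain on sulfur. The tert-butyl member has a quaternary carbon with three methyl groups there; the 3-methoxyphenyl member has a benzene ring with a methoxy group meta to the ring carbon that bears the chain. In both members, on each side, two methylene carbons separate this group from S8: it sits further off from the atoms whose bonds change.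

At neither level is a structure relaxed again: reactants and products stand as optimised at B3LYP-D3(BJ)/def2-SVP; lower means further towards the negative; at 1.0 kcal/mol or less apart, two reaction energies are too close to call; gas phase and electronic energy are common to the four reaction energies; for both members the reaction energy is taken between the reactant and the product, each at its lowest located minimum, right-hand side less left-hand side. At B3LYP-D3(BJ)/def2-SVP the reaction energy of the tert-butyl member is -42.4 kcal/mol and that of the 3-methoxyphenyl member -43.9 kcal/mol: a difference of 1.5 kcal/mol, and the 3-methoxyphenyl member lies lower. The tert-butyl member has a reaction energy of -44.0 kcal/mol at ωB97M-V/def2-TZVP, the 3-methoxyphenyl member one of -44.8 kcal/mol; with a difference of 0.8 kcal/mol no lower member is named. Run the 3-methoxyphenyl member's reaction forwards and the tert-butyl member's backwards, on paper: the energy of that exchange is the 3-methoxyphenyl member's reaction energy less the tert-butyl member's. As the level changes, the tert-butyl member's reaction energy shifts by -1.6 kcal/mol, the 3-methoxyphenyl member's by -0.9 kcal/mol; the difference was -1.5 kcal/mol and becomes -0.8 kcal/mol: a change of 0.7 kcal/mol. In this class, where 123 pairs of 117 reactions are counted, the median shift of a reaction energy is 1.4 kcal/mol in size, the median change of a difference 0.4 kcal/mol; eight in ten differences change by 0.7 kcal/mol or less; of 60 pairs with a lower member at B3LYP-D3(BJ)/def2-SVP, that member is still the lower at ωB97M-V/def2-TZVP in 49, the other one in none, and the call is too close in 11; the pairs counted for the class include this pair. On a further pair from this class, carry the difference at B3LYP-D3(BJ)/def2-SVP over unchanged; eight times out of ten the difference at ωB97M-V/def2-TZVP lies within 0.7 kcal/mol of that; of the 60 ranked pairs the ranking survives in 49; for a single reaction energy the median shift is 1.4 kcal/mol: at least twice a difference's 0.4 kcal/mol; whether either level is right in itself, these counts do not say. For this pair the rule is off by 0.7 kcal/mol, a miss within the 0.7 kcal/mol that covers eight pairs in ten; at B3LYP-D3(BJ)/def2-SVP the lower reaction energy belongs to the 3-methoxyphenyl member; at ωB97M-V/def2-TZVP the call is too close.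

How often such an estimate holds was counted on some computed cases of the class; for further cases it may hold less often.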